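`C[C:2]#[N+:4][CH2-:3].C[C:6]#[C:5]c1ccccc1`

Draw the four alkynes side by side. Each carries a methyl group on C6, and the group on C5 is what varies: a phenyl ring in `CC#Cc1ccccc1`, a methoxymethyl group in `CC#CCOC`, a methoxy group in `CC#COC` and an ethyl group in `CC#CCC`. The other reactant never changes. It is `C[C:2]#[N+:4][CH2-:3]`, with a methyl group on C2, N4 in the middle and a methylene end at C3. For the phenyl member the whole reaction is drawn as `C[C:2]#[N+:4][CH2-:3].C[C:6]#[C:5]c1ccccc1>>C[C:2]1=[N:4][CH2:3][C:5](c2ccccc2)=[C:6]1C`.

Two new bonds form in every member, C2-C6 and C3-C5. Each product is drawn as a five-membered ring with one nitrogen in it.

The difference lies in the atom attached to C5. The methoxy member has oxygen directly on C5, while the other three have carbon there. That carbon is part of the ring in the phenyl member and a methylene in the ethyl and methoxymethyl members. In the methoxymethyl member the oxygen stands one carbon away from C5.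

The forecaster pictured C3 as strongly nucleophilic and C2 as electrophilic, a polarity that is probably mistaken, since the more nucleophilic end of a simple nitrile ylide is usually the nitrile carbon, here C2. The forecaster reasoned that the group on C5 would count mainly through how it lowers the empty orbitals of the alkyne. The forecaster expected that the phenyl group would pull those orbitals down the most and give the lowest barrier. The forecaster reasoned that the methoxy group would make C5 electron-poor and C6 electron-rich. On the forecaster's picture of the ylide, that polarisation should suit both new bonds, and the forecaster judged that methoxy would come second. The forecaster thought that the two remaining members would lack any real activation. The forecaster reasoned that the methoxymethyl group would withdraw mildly and that its oxygen could stabilise charge nearby. The forecaster expected that this member would edge ahead of ethyl and that ethyl would have the highest barrier.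

Now for the energies. Unless something else is named, an energy here is an electronic energy at ωB97M-V/def2-TZVP on geometries from B3LYP-D3(BJ)/def2-SVP in the gas phase and a barrier is counted from the separated molecules. The blind forecast that the barriers would rise in the order the phenyl member, the methoxy member, the methoxymethyl member and the ethyl member holds as far as the calculation tells them apart: in rising order of the barrier in electronic energy above the separated molecules at ωB97M-V/def2-TZVP//B3LYP-D3(BJ)/def2-SVP in the gas phase: the methoxymethyl member, 8.9 kcal/mol, and the phenyl member, 9.8 kcal/mol, and the methoxy member, 9.9 kcal/mol, about the same; the ethyl member, 11.5 kcal/mol. Across the four that makes a range of 2.6 kcal/mol between the lowest and the highest value of the barrier in electronic energy above the separated molecules at ωB97M-V/def2-TZVP//B3LYP-D3(BJ)/def2-SVP in the gas phase in the series. A second set of energies puts beside it a range of 2.7 kcal/mol between the lowest and the highest value of the barrier in electronic energy above the separated molecules at B3LYP-D3(BJ)/def2-SVP in the gas phase in the series.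

What else changes from member to member? Take the reaction energy first. In rising order of the reaction energy in electronic energy between the separate, relaxed molecules of the two sides at ωB97M-V/def2-TZVP//B3LYP-D3(BJ)/def2-SVP in the gas phase: the methoxy member, -105.2 kcal/mol; the methoxymethyl member, -96.4 kcal/mol; the phenyl member, -95.0 kcal/mol, and the ethyl member, -94.6 kcal/mol, about the same.

Next, how far have the new bonds come at the transition state? By bond order is meant the Wiberg bond order in the IAO basis, by charge the IAO charge, at B3LYP-D3(BJ)/def2-SVP. The transition state is early in all four members. At the transition state of the phenyl member, C2-C6 and C3-C5 are about equally far along, at the transition state of the methoxymethyl member, C2-C6 and C3-C5 are about equally far along, and C3-C5 and C2-C6 are about equally far along at the transition state of the ethyl member. The member with oxygen directly on C5 has its own figures. C2-C6 has made 15% of its change in bond order at the transition state of the methoxy member, and C3-C5 has made 20% of its change in bond order.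

That leaves the charges on the two alkyne carbons. In rising order of the charge on C6 at the transition state: the methoxy member, -0.15 e; the ethyl member, -0.07 e, and the methoxymethyl member, -0.06 e, and the phenyl member, -0.05 e, about the same. On the other carbon the calculation has C5 with a charge of -0.10 e at the transition state of the phenyl member, C5 with a charge of -0.12 e at the transition state of the methoxymethyl member and C5 with a charge of -0.10 e at the transition state of the ethyl member. The methoxy member has C5 with a charge of 0.08 e at the transition state of the methoxy member.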